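At the reactant end of the path, before any bond has started to change, stand the two molecules of the reaction `C[C:7]#[N+:8][CH2-:3].C[C:5]([N+](=O)[O-])=[CH2:4]>>C[C:7]1=[N:8][CH2:3][CH2:4][C@@:5]1(C)[N+](=O)[O-]`. As drawn, from left to right, this step is a 1,3-dipolar cycloaddition of a nitrile ylide to an alkene.

The nitrile ylide `C[C:7]#[N+:8][CH2-:3]` is an open chain: a methyl group, then C7, N8 and the methylene end C3. As drawn, C7 is joined to N8 by a triple bond and N8 to C3 by a single bond. The formal charges of the ylide sit on N8, positive, and on C3, negative. C7 bears the methyl group as its one substituent, while C3 bears two hydrogens and nothing else.

The alkene `C[C:5]([N+](=O)[O-])=[CH2:4]` has its double bond between C5 and C4. C4 is a bare methylene end with two hydrogens. C5 bears two groups, a methyl group and a nitro group, the latter attached through its nitrogen atom.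

Two bonds form in this step. C7-C5 forms between the two carbons that bear methyl groups, and the nitro group sits on one end of this new bond. C3-C4 forms between the two methylene ends, neither of which bears a substituent. In the same step, C5-C4 drops to a single bond.

The two open molecules thereby become one cyclic molecule. The product `C[C:7]1=[N:8][CH2:3][CH2:4][C@@:5]1(C)[N+](=O)[O-]` holds a five-membered ring of four carbons and one nitrogen. Round this ring the atoms run N8, C3, C4, C5, C7 and back to N8. C3 and C4 are now two neighbouring methylene groups of the ring. C5 carries four groups other than hydrogen: its methyl group, its nitro group, C4 and C7; it is a stereocentre as drawn. C7 keeps its methyl group and is doubly bonded to N8, where the ylide has a triple bond. The formal charges on N8 and C3 are gone from the product, and the only formal charges left are those within the nitro group.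

A bond's progress is the share made of its change in Wiberg bond order from end to end of the path; the energies, electronic, in the gas phase, at B3LYP-D3(BJ)/def2-SVP, count from the complex of the two partners. 2.6 kcal/mol up to the saddle point, -64.6 kcal/mol from end to end of the path. At the saddle point C7-C5 measures 2.56 Å (bond order 0.12) and C3-C4 measures 2.50 Å (bond order 0.24). There the two forming bonds have come 17% of their way on the mean; in its class, 166 steps computed alike, the median is 23% and eight of ten lie between 17% and 27%: this step lies at the lower edge of that span, within a point of its end. Cut in two at their median reaction energy, -61.9 kcal/mol, these steps part so: the more downhill half has its saddle points at a median of 22%, the other half at 24%: in this class the bonds have come less far at the saddle points of the more downhill steps; this step is of the more downhill half. Three classes, computed alike and ordered by their median reaction energies, each with that median and, behind it, the median of how far the bonds have come at its saddle points: this step's class, 166 steps: -61.9 kcal/mol, 23%; a [2+2] cycloaddition of two ketenes to a 4-alkylidene beta-lactone (the diketene type), 251 steps: -30.8 kcal/mol, 33%; a Diels-Alder reaction of an azine with an alkene, 210 steps: -7.0 kcal/mol, 42%. Eight of ten or more of the steps of this step's class keep within 6 points of its median; allow for as much on a next step of the class; less far the more downhill that next step is. For steps of this kind the more reliable ωB97M-V/def2-TZVP puts the reaction energy about 8 kcal/mol lower than B3LYP-D3(BJ)/def2-SVP does, which would make it about -73 kcal/mol for this step. At ωB97M-V/def2-TZVP the median reaction energy for this step's class would be about -70 kcal/mol in place of -61.9 kcal/mol. At ωB97M-V/def2-TZVP the median reaction energy for the Diels-Alder reaction of an azine with an alkene would be about -13 kcal/mol in place of -7.0 kcal/mol.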